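Two molecules meet in `N/[N:1]=[NH+:6]/[CH2-:4].C=[CH2:5]>>C=[CH:5][N:1](N)[NH:6][CH3:4]`. One is a short chain as drawn: a methylene carbon with a formal negative charge, a protonated nitrogen with a formal positive charge, a double bond to the next nitrogen, and an amino group at the end. The other is plain ethylene. Two bonds form, C4-H5 and N1-C5, and one bond, C5-H5, breaks. The product is a vinyl triazane with a new methyl group. In the calculation, at the reactant end of the path the two partners lie side by side in one complex.

Reactant end of the path, transition state, product end: in that order, the Wiberg orders (IAO basis, at B3LYP-D3(BJ)/def2-SVP) of the bonds that change: C4-H5 0.00, 0.38, 0.95; N1-C5 0.00, 0.50, 1.03; C5-H5 0.95, 0.57, 0.00; C4-N6 1.50, 1.22, 1.03; N1-N6 1.35, 1.18, 0.99.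

H5 is the ethylene hydrogen that ends up in the methyl group of the product, and the reacting atoms form a ring of five atoms at the transition state. In the mode that belongs to the single imaginary frequency of 980i cm-1 at the transition state, C4-H5 and C5-H5 have the largest shares of the stretching of the three forming and breaking bonds: 50% and 47%.

Atom by atom, the IAO charge, at B3LYP-D3(BJ)/def2-SVP, in e at the reactant end of the path, the transition state, the product end: C4 -0.31, -0.28, -0.27; H5 0.13, 0.11, 0.10; C5 -0.28, -0.20, -0.06; N1 -0.29, -0.12, -0.07; N6 0.04, -0.12, -0.28.

N6 is the protonated nitrogen of the chain, drawn with the formal positive charge, with the methylene carbon on one side and the doubly bonded nitrogen on the other. By the computed charges, the largest shift toward negative charge among the named atoms on the way to the transition state is N6's: 0.16 e. N1 is the nitrogen that carries the amino group and takes on the vinyl carbon of ethylene. For this atom, the largest shift toward positive charge among the named atoms on the way to the transition state is N1's: 0.17 e. The Wiberg orders of an atom's own changing bonds, summed at the reactant end of the path, then at the transition state, then at the product end: N6 (C4-N6 and N1-N6): 2.85, 2.40, 2.02, with a value at the transition state that is neither its lowest nor its highest by as much as 0.10; N1 (N1-C5 and N1-N6): 1.35, 1.68, 2.02, with a value at the transition state that is neither its lowest nor its highest by as much as 0.10.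

For the meeting of the chain's methylene end and amino-bearing nitrogen with ethylene, the calculation finds a barrier of 37.7 kcal/mol in electronic energy above the separated molecules at ωB97M-V/def2-TZVP//B3LYP-D3(BJ)/def2-SVP in the gas phase.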